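Two aromatic rings joined by one single bond sit in each of the three molecules you asked about. The step, each time, is a turn about the bond between two aromatic rings, through the flat form. All the numbers below come from one calculation. Both energies and geometries stem from OrbMol v2, a neural network potential.

First comes compound P: `[CH3:6][c:3]1ccc[cH:4][c:7]1-[c:5]1[n:1]n(C)c2sc(c[c:2]21)C(N[C@H](C)CN1CCN(CC1)c1ncccn1)=O`. A six-membered carbon ring is bonded through C7-C5 to a five-membered ring holding two nitrogens, and that ring is fused to a five-membered ring holding sulfur. The sulfur ring carries an amide chain that ends in a piperazine and a pyrimidine ring. Around C7-C5 of compound P, C4 bears a hydrogen, C3 bears a methyl group, N1 is bare and C2 belongs to a fused ring. Going through the plane brings C3 of compound P past N1 and C4 past C2.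

Next is compound Q: `[c:12]12nc(ccc2c(C)c[cH:14][c:15]1-[n:9]1[c:8](nn[c:13]1[CH3:11])SCC(=O)Nc1c(cc(S(N)(=O)=O)cc1)Cl)C`. A five-membered ring with three nitrogens is bonded through N9-C15 to a pair of fused six-membered rings, one of which holds a nitrogen. Around N9-C15 of compound Q, C12 belongs to a fused ring, C14 bears a hydrogen, C13 bears a methyl group and C8 bears a sulfur substituent. A chain from that sulfur runs through an amide to a benzene ring with chlorine and a sulfonamide. In the flat form of compound Q C13 lines up with C14, and C8 with C12.

Last is compound R: `n1c[n:21][c:20](-[c:18]2[cH:17]ccc(NC(=O)c3ccc(C(C)(C)C)cc3)[c:22]2[CH3:16])[c:19]2cc([nH]c12)-c1ccc(cc1)C(N1CCN(CC1)C)=O`. A six-membered carbon ring is bonded through C18-C20 to a six-membered ring with two nitrogens, fused in turn to a five-membered ring with one nitrogen. An amide on the carbon ring leads to a second benzene ring, and the five-membered ring bears a third. Around C18-C20 of compound R, C22 bears a methyl group, C17 bears a hydrogen, C19 belongs to a fused ring and N21 is bare. At the top of the barrier C22 of compound R faces N21 and C17 faces C19.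

How, then, do the three barriers rank? Follow the turn itself first. The twist about C7-C5 of compound P reads 0° at the top of the barrier, against about 40° in the starting form and about 35° in the final form. At the top of the barrier, where C3 of compound P meets N1, H6···N1 is down to 2.55 Å. At the top of the barrier the angle between the two ring planes of compound Q comes to 6°; it is about 80° in the starting form and about 70° in the final form. At the top of the barrier, where C13 of compound Q meets C14, H11···H14 is down to 1.89 Å. The twist of one ring against the other of compound R reads 3° at the top of the barrier, against about 50° in the starting form and about 50° in the final form. At the top of the barrier, where C22 of compound R meets N21, H16···N21 is down to 2.30 Å.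

Energies are gas-phase electronic energy, counted from the starting minimum. The calculation yields a 1.4 kcal/mol barrier for compound P and a climb of 8.0 kcal/mol to the saddle point for compound R. It also gives a barrier of 23.7 kcal/mol for compound Q. A single starting conformer stands behind each barrier. The end of compound P lies at 0.1 kcal/mol against the start, which counts as level. A single transition state was located in each molecule, and more may exist. The end of compound Q lies 2.6 kcal/mol above the start. The potential approximates ωB97M-V with def2-TZVPD. End minus start of compound R is 0.0 kcal/mol, too little to call one the lower. The molecules differ in more than the groups next to the axis. Here, then, is the answer to your question. From the lowest barrier to the highest the order is compound P, compound R, compound Q.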